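`C[C:4]1(C)[S:9][CH:6]=[CH:1][CH:7]=[C:5]1c1ccccc1F`

A: Start with the ring as drawn. C4 carries two methyl groups and is bonded to S9 and to C5. C5 carries the ortho-fluorophenyl group, and C6 is the carbon bonded to sulfur on the other side.

B: And the step itself?

A: It runs `C[C:4]1(C)[S:9][CH:6]=[CH:1][CH:7]=[C:5]1c1ccccc1F>>C[C:4](C)=[C:5](c1ccccc1F)/[CH:7]=[CH:1]\[CH:6]=[S:9]`.

A: As drawn, from left to right, this step is a six-electron ring opening of a 2H-thiopyran, in which the bond from sulfur to the saturated ring carbon breaks, to an open-chain thiocarbonyl compound with a cis middle double bond.

B: Which bonds change?

A: S9-C4 breaks. C4-C5 rises to a double bond. C7-C1 rises to a double bond. S9-C6 rises to a double bond. C5-C7 drops to a single bond. C1-C6 drops to a single bond.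

B: What would one expect from those structures?

A: The forecaster reasoned that the two methyls on C4 should help the opening by giving a tetrasubstituted alkene. It expected the fluorophenyl group to help the open form through conjugation. The forecaster argued that the new carbon-sulfur pi bond would be weak. It expected the open form to lie above the ring, with the opening uphill. The forecaster judged that this cost would push the barrier up and that the methyls and the aryl group would pull it back.

B: How high is the climb?

A: One convention first: energies are given in electronic energy at ωB97M-V/def2-TZVP//B3LYP-D3(BJ)/def2-SVP in the gas phase and a barrier is counted from the reactant at its lowest located minimum, unless something else is named. The calculation gives a 30.3 kcal/mol barrier in electronic energy above the reactant at its lowest located minimum at ωB97M-V/def2-TZVP//B3LYP-D3(BJ)/def2-SVP in the gas phase.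

B: And the forecast on that climb?

A: The blind forecast of 30.0 kcal/mol for the barrier in electronic energy above the reactant at its lowest located minimum at ωB97M-V/def2-TZVP//B3LYP-D3(BJ)/def2-SVP in the gas phase proved 0.3 kcal/mol too low, which counts as a hit.

B: What is zero-point energy?

A: It is the vibrational energy that a molecule keeps even in its lowest state. With it the step has a 28.9 kcal/mol barrier in electronic energy with zero-point energy above the reactant at its lowest located minimum at ωB97M-V/def2-TZVP//B3LYP-D3(BJ)/def2-SVP in the gas phase.

B: Enthalpy?

A: That kind of energy yields a 29.0 kcal/mol barrier in enthalpy above the reactant at its lowest located minimum at ωB97M-V/def2-TZVP//B3LYP-D3(BJ)/def2-SVP in the gas phase.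

B: Free energy?

A: The harmonic treatment yields a 28.4 kcal/mol barrier in free energy (harmonic, 1 atm) above the reactant at its lowest located minimum at ωB97M-V/def2-TZVP//B3LYP-D3(BJ)/def2-SVP in the gas phase.

B: And the low modes?

A: Their treatment brings a 28.6 kcal/mol barrier in free energy (low modes after Grimme, 1 atm) above the reactant at its lowest located minimum at ωB97M-V/def2-TZVP//B3LYP-D3(BJ)/def2-SVP in the gas phase.

B: The standard state?

A: The low-mode treatment has a 28.6 kcal/mol barrier in free energy (low modes after Grimme, 1 M) above the reactant at its lowest located minimum at ωB97M-V/def2-TZVP//B3LYP-D3(BJ)/def2-SVP in the gas phase. The harmonic one has a 28.4 kcal/mol barrier in free energy (harmonic, 1 M) above the reactant at its lowest located minimum at ωB97M-V/def2-TZVP//B3LYP-D3(BJ)/def2-SVP in the gas phase.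

B: Where does the step lead?

A: It ends at a reaction energy of 19.4 kcal/mol in electronic energy between the reactant and the product, each at its lowest located minimum at ωB97M-V/def2-TZVP//B3LYP-D3(BJ)/def2-SVP in the gas phase. The blind forecast of 14.0 kcal/mol for the reaction energy in electronic energy between the reactant and the product, each at its lowest located minimum at ωB97M-V/def2-TZVP//B3LYP-D3(BJ)/def2-SVP in the gas phase proved 5.4 kcal/mol too low.

B: And along the path itself?

A: The path shows a reaction energy of 24.2 kcal/mol in electronic energy between the minima at the two ends of the path at ωB97M-V/def2-TZVP//B3LYP-D3(BJ)/def2-SVP in the gas phase. The geometry level shows a reaction energy of 19.2 kcal/mol in electronic energy between the minima at the two ends of the path at B3LYP-D3(BJ)/def2-SVP in the gas phase.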